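The bonds that have to be broken in `O=[S:3]1(=O)[CH2:5][CH:2]=[CH:4][C:10](c2cccc(C(F)(F)F)c2)=[CH:8][CH2:6]1>>O=[S:3]=O.FC(F)(F)c1cccc(/[C:10](=[CH:4]/[CH:2]=[CH2:5])[CH:8]=[CH2:6])c1` are C5-S3 and C6-S3. As drawn, from left to right, this step is a cheletropic loss of sulfur dioxide from a 2,7-dihydrothiepine 1,1-dioxide to a hexa-1,3,5-triene whose middle double bond is cis along the chain. The reactant is a seven-membered ring of S3, C5, C2, C4, C10, C8 and C6, in which the sulfur atom S3 carries two oxo oxygens and stands between the methylene carbons C5 and C6. C5 is also bonded to C2, C6 is also bonded to C8, and each of these methylene carbons holds two hydrogens. The double bonds of the ring are C2-C4 and C10-C8, and a single bond joins C4 to C10. C2, C4 and C8 each bear one hydrogen. C10, the one ring carbon with no hydrogen, bears a phenyl ring, and that phenyl ring carries a trifluoromethyl group meta to the point of attachment. As C5-S3 breaks and C6-S3 breaks, S3 departs with its two oxygens as sulfur dioxide and keeps no bond to carbon. In the carbon chain, C2-C4 drops to a single bond and C10-C8 drops to a single bond, while C5-C2 rises to a double bond, C4-C10 rises to a double bond and C8-C6 rises to a double bond. The seven-membered ring is gone in the product: C5 and C6 are now the terminal methylene ends of an open chain. The geometries come from B3LYP-D3(BJ)/def2-SVP; the barriers, electronic energies in the gas phase, count from the reactant at its lowest located minimum. This step's barrier is 18.6 kcal/mol at B3LYP/def2-SVP and 20.2 kcal/mol at B3LYP-D3(BJ)/def2-SVP: it moves by +1.6 kcal/mol. In its class, 109 steps computed alike, the same change comes to +1.6 kcal/mol in the median and to between +0.8 kcal/mol and +1.8 kcal/mol in eight of ten: this step lies inside that span. Add the class's median to a barrier at B3LYP/def2-SVP: in eight of ten or more of these steps the sum lay within 0.8 kcal/mol of the barrier at B3LYP-D3(BJ)/def2-SVP; on a next step of the class allow for as much. For this step the sum of 18.6 kcal/mol and the median is 20.2 kcal/mol; the barrier at B3LYP-D3(BJ)/def2-SVP is 20.2 kcal/mol, 0.0 kcal/mol away, within the allowance; without the median the distance is 1.6 kcal/mol. The 109 steps counted include this step. On the same geometries the more reliable ωB97M-V/def2-TZVP gives this step a barrier of 37.4 kcal/mol.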